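The forecaster thought first of the three-membered ring that holds the double bond. It reasoned that the two alkene carbons of such a ring would sit at raised energy, and that making them saturated would release a great deal of it. The reaction should therefore give off much energy, and the transition state was expected to come early, with long forming bonds. The forecaster concluded that the barrier should be low for an addition of this kind.

On the two new bonds, the forecaster reasoned from the substituents. The nitrogen that carries the tert-butyl group was expected to go to the ring carbon that bears only hydrogen, and that bond should be the shorter of the two at the saddle point. The terminal nitrogen would have to reach the carbon that bears the methyl group, and the forecaster thought that this bond should be the longer one. The difference between the two was expected to be noticeable but not extreme.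

What do the drawn structures say by themselves? Partner A is `CC(C)(C)[N:8]=[N+:2]=[N-:6]`, which bears N2, N6 and N8, and partner B is `C[C:9]1=[CH:1]C1`, which bears C1 and C9. The whole step reads `CC(C)(C)[N:8]=[N+:2]=[N-:6].C[C:9]1=[CH:1]C1>>CC(C)(C)[N:8]1[N:2]=[N:6][C@:9]2(C)C[C@H:1]12`. N8 carries the tert-butyl group and N6 is the free end of the chain of three nitrogens. C9 carries the methyl group and C1 a hydrogen. N8-C1 forms and N6-C9 forms, and no bond breaks. C1-C9 drops to a single bond, and so does N2-N8. The reacting atoms close a ring of five atoms. The product is `CC(C)(C)N1N=N[C@]2(C)C[C@H]12`.

How does the path run? In the calculation, the path runs in one stage.

Where does the nitrogen with the tert-butyl group stand at the saddle point? The optimised structure has N8-C1 measuring 2.24 Å at the transition state, on the way to N8-C1 measuring 1.43 Å at the product end of the path. For this distance, the blind forecast of 2.15 Å for N8-C1 at the transition state came out 0.09 Å too short, which counts as a hit.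

And the bond at the carbon with the methyl group? Here the saddle point shows N6-C9 measuring 2.24 Å, and the path ends with N6-C9 measuring 1.45 Å at the product end of the path. The blind forecast of 2.35 Å for N6-C9 at the transition state came out 0.11 Å too long, which counts as a hit.

How do the two distances stand side by side? Computed, N8-C1 at the transition state, 2.24 Å, and N6-C9, 2.24 Å, are about the same.

How far has the bonding come? A word on the scales: charges are IAO charges and bond orders are Wiberg bond orders in the IAO basis, at B3LYP-D3(BJ)/def2-SVP. On these scales, the bond order of N8-C1 at the transition state, 0.27, and that of N6-C9, 0.27, are about the same. Among the bonds of the starting molecules, the saddle point keeps a bond order of 1.58 for C1-C9 at the transition state and a bond order of 2.12 for N2-N6. As a share of the whole change, the two forming bonds have made 26% of their change in bond order on average. That leads to the place of the saddle point on the path: the blind forecast that the transition state would be early holds: this is an early transition state.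

What does it take to bring the two molecules into shape? The convention comes before any energy: unless something else is named, an energy here is an electronic energy at ωB97M-V/def2-TZVP on geometries from B3LYP-D3(BJ)/def2-SVP in the gas phase, and a barrier is counted from the complex of the two partners. For the bending of the two molecules, the electronic distortion energy of partner A at B3LYP-D3(BJ)/def2-SVP in the gas phase, 16.0 kcal/mol, is larger than that of partner B, 6.7 kcal/mol. Against this cost stands an electronic interaction energy of -12.7 kcal/mol between the two distorted partners at the transition state at B3LYP-D3(BJ)/def2-SVP in the gas phase.

Which pair of frontier orbitals lies closer? By the orbital energies, the gap from the HOMO of partner B to the LUMO of partner A at B3LYP-D3(BJ)/def2-SVP, 5.9 eV, is smaller than the gap from the HOMO of partner A to the LUMO of partner B at B3LYP-D3(BJ)/def2-SVP, 7.3 eV. As to charge passed between the molecules, the saddle point has a net charge of 0.00 e on partner A at the transition state.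

What does the step release from end to end? The calculation finds a reaction energy of -50.2 kcal/mol in electronic energy between the minima at the two ends of the path at ωB97M-V/def2-TZVP//B3LYP-D3(BJ)/def2-SVP in the gas phase.

How high is the barrier? The answer depends on the functional, and two others are quoted for scale. One of them gives a 14.5 kcal/mol barrier in electronic energy above the complex of the two partners at PBE0-D3(BJ)/def2-SVP//B3LYP-D3(BJ)/def2-SVP in the gas phase. Another gives a 20.9 kcal/mol barrier in electronic energy above the complex of the two partners at M06-2X/def2-TZVP//B3LYP-D3(BJ)/def2-SVP in the gas phase. The value that the text takes as its reference is an 18.8 kcal/mol barrier in electronic energy above the complex of the two partners at ωB97M-V/def2-TZVP//B3LYP-D3(BJ)/def2-SVP in the gas phase. Set against that number, the blind forecast of 12.0 kcal/mol for the barrier in electronic energy above the complex of the two partners at ωB97M-V/def2-TZVP//B3LYP-D3(BJ)/def2-SVP in the gas phase came out 6.8 kcal/mol too low.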